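The bonds to be made in `CC[N-:2]/[N+:6](C)=[N:7]/C.CO[CH:5]=[CH2:8]>>CC[N:2]1[N:6](C)[N:7](C)[CH2:8][C@H:5]1OC` are N7-C8 and N2-C5, and no bond is drawn as breaking. C8-C5 drops to a single bond, and N7-N6 drops to a single bond as well. As drawn, from left to right, this step is a 1,3-dipolar cycloaddition of an azimine to an alkene.

In `CC[N-:2]/[N+:6](C)=[N:7]/C`, N2 bears the ethyl group and a formal negative charge, N6 bears a formal positive charge, and N6 and N7 each carry a methyl group. In `[CH2:8]=[CH:5]OC`, the methoxy group stands on C5, and C8 is a methylene end. Joining N2 to C5 and N7 to C8 closes a five-membered ring with the three nitrogens in a row, and the formal charges are gone in `CCN1[C@H](OC)CN(C)N1C`.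

The saddle point and the minima on both sides were optimised at B3LYP-D3(BJ)/def2-SVP. At the saddle point the reacting atoms form a ring of five atoms, and its shape is exo. Every other level named here is a single point on those geometries. How high is the barrier, what is the reaction energy, and how far do these numbers differ from level to level?

What follows is electronic energy at B3LYP-D3(BJ)/def2-SVP in the gas phase, with each barrier counted from the separated molecules, wherever nothing else is named. For the step as drawn, the calculation finds a 17.7 kcal/mol barrier at B3LYP-D3(BJ)/def2-SVP in the gas phase, in electronic energy, above the separated molecules. Between the two sides stands a -33.8 kcal/mol reaction energy at B3LYP-D3(BJ)/def2-SVP in the gas phase, in electronic energy, between the separate, relaxed molecules of the two sides.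

What happens to these numbers when the basis set alone is changed? The first single point comes out with a 17.1 kcal/mol barrier at B3LYP-D3(BJ)/6-31G(d)//B3LYP-D3(BJ)/def2-SVP in the gas phase, in electronic energy, above the separated molecules. On the product side, this single point has a -33.5 kcal/mol reaction energy at B3LYP-D3(BJ)/6-31G(d)//B3LYP-D3(BJ)/def2-SVP in the gas phase, in electronic energy, between the separate, relaxed molecules of the two sides. With B3LYP-D3(BJ)/def2-SVP as the reference, B3LYP-D3(BJ)/6-31G(d)//B3LYP-D3(BJ)/def2-SVP moves the barrier, counted from the separated molecules, by no more than 0.6 kcal/mol, in electronic energy in the gas phase: the two values count as about the same.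

What if the basis set of the geometry's level stays and the functional is changed? The next single point arrives at a 16.9 kcal/mol barrier at PBE0-D3(BJ)/def2-SVP//B3LYP-D3(BJ)/def2-SVP in the gas phase, in electronic energy, above the separated molecules. Its entry for the whole step is a -41.2 kcal/mol reaction energy at PBE0-D3(BJ)/def2-SVP//B3LYP-D3(BJ)/def2-SVP in the gas phase, in electronic energy, between the separate, relaxed molecules of the two sides. With B3LYP-D3(BJ)/def2-SVP as the reference, PBE0-D3(BJ)/def2-SVP//B3LYP-D3(BJ)/def2-SVP moves the barrier, counted from the separated molecules, by no more than 0.8 kcal/mol, in electronic energy in the gas phase: the two values count as about the same.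

A third functional remains, and it can be taken through three basis sets, one after another. The first of them yields a 20.7 kcal/mol barrier at ωB97X-D/def2-SVP//B3LYP-D3(BJ)/def2-SVP in the gas phase, in electronic energy, above the separated molecules, and the step as a whole comes to a -42.1 kcal/mol reaction energy at ωB97X-D/def2-SVP//B3LYP-D3(BJ)/def2-SVP in the gas phase, in electronic energy, between the separate, relaxed molecules of the two sides. With B3LYP-D3(BJ)/def2-SVP as the reference, ωB97X-D/def2-SVP//B3LYP-D3(BJ)/def2-SVP gives a barrier, counted from the separated molecules, that is 3.0 kcal/mol higher, in electronic energy in the gas phase.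

The second basis set brings a 25.6 kcal/mol barrier at ωB97X-D/def2-TZVP//B3LYP-D3(BJ)/def2-SVP in the gas phase, in electronic energy, above the separated molecules, and the step as a whole comes to a -33.7 kcal/mol reaction energy at ωB97X-D/def2-TZVP//B3LYP-D3(BJ)/def2-SVP in the gas phase, in electronic energy, between the separate, relaxed molecules of the two sides. With B3LYP-D3(BJ)/def2-SVP as the reference, ωB97X-D/def2-TZVP//B3LYP-D3(BJ)/def2-SVP gives a barrier, counted from the separated molecules, that is 7.9 kcal/mol higher, in electronic energy in the gas phase.

The third basis set brings a 23.3 kcal/mol barrier at ωB97X-D/6-311+G(d,p)//B3LYP-D3(BJ)/def2-SVP in the gas phase, in electronic energy, above the separated molecules, and the step as a whole comes to a -36.3 kcal/mol reaction energy at ωB97X-D/6-311+G(d,p)//B3LYP-D3(BJ)/def2-SVP in the gas phase, in electronic energy, between the separate, relaxed molecules of the two sides. With B3LYP-D3(BJ)/def2-SVP as the reference, ωB97X-D/6-311+G(d,p)//B3LYP-D3(BJ)/def2-SVP gives a barrier, counted from the separated molecules, that is 5.6 kcal/mol higher, in electronic energy in the gas phase.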